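The forecaster could see the two drawn molecules, the list of bonds that change, the level of theory and the medium; it saw no energy, no length and no bond order from the calculation. The step is `C[CH3:3].O=[N:7][NH:8]O>>C[CH2:3][N:7]=O.O[NH2:8]`. As to names, partner A is `C[CH3:3]`, which bears C3 and H3, and partner B is `O=[N:7][NH:8]O`, which bears N7 and N8. In the drawing, C3 is a saturated carbon that carries H3, N7 is the nitrogen of a nitroso group, and N8 is the neighbouring nitrogen, which bears a hydroxyl group. C3-H3 breaks and N8-N7 breaks, while C3-N7 forms and H3-N8 forms. The reacting atoms C3, H3, N8 and N7 make up a ring of four atoms at the transition state.

The forecaster reasoned that in so tight a ring the new bonds would be poorly aligned with the old ones, and that this should make the climb costly. It reasoned that the bond between the two nitrogen atoms should be weak and willing to break, and that the oxygen atoms on either side should ease its cleavage. An unactivated alkane was thought to be a poor nucleophile toward the nitroso nitrogen, so the barrier was still expected to be large. For the bond from carbon to nitrogen the forecaster pictured a long contact at the saddle point, because the carbon would still be tetrahedral and the hydrogen would still be partly attached. The bond between the nitrogen atoms was expected to be stretched beyond its resting length but short of rupture. The forecaster assumed that making and breaking would have gone to like degrees, and it concluded that the transition state should be central.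

The geometry comes before the energy. The bond that links the two nitrogen atoms begins with an N8-N7 distance of 1.34 Å at the reactant end of the path, and the optimised saddle point has an N8-N7 distance of 2.09 Å at the transition state. The forecast of 1.80 Å for N8-N7 was 0.29 Å too short. Across the ring, the calculation finds a C3-N7 distance of 2.22 Å, against a C3-N7 distance of 1.48 Å at the product end of the path. For this contact, the blind forecast of 2.05 Å for C3-N7 at the transition state was 0.17 Å too short. The migrating hydrogen sits between its two partners, with a C3-H3 distance of 1.42 Å and an H3-N8 distance of 1.28 Å.

For the height of the saddle point a convention is needed: energies are given in electronic energy at ωB97M-V/def2-TZVP//B3LYP-D3(BJ)/def2-SVP in the gas phase, unless something else is named, and a barrier is counted from the complex of the two partners. The climb comes out as a barrier of 76.9 kcal/mol in electronic energy above the complex of the two partners at ωB97M-V/def2-TZVP//B3LYP-D3(BJ)/def2-SVP in the gas phase. The blind forecast of 48.0 kcal/mol for the barrier in electronic energy above the complex of the two partners at ωB97M-V/def2-TZVP//B3LYP-D3(BJ)/def2-SVP in the gas phase was 28.9 kcal/mol too low.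

What remains is the place of the saddle point between the two ends of the path. In what comes next, by bond order is meant the Wiberg bond order in the IAO basis, by charge the IAO charge, at B3LYP-D3(BJ)/def2-SVP. Of the two breaking bonds, C3-H3 has made 63% of its change in bond order at the transition state, and N8-N7 has made 63% of its change in bond order. Of the two forming bonds, H3-N8 has made 48% of its change in bond order, and C3-N7 has made 38% of its change in bond order. By this measure breaking has gone further than making, whereas the forecaster had assumed like degrees. Over the whole ring, on average the four forming and breaking bonds stand at 53% of their change in bond order. On the character of the saddle point, the blind forecast that the transition state would be central holds: this is a central transition state.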